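`O=c1o[cH:4][cH:1][cH:2][c:9]1C(F)(F)F.c1ccc([C:8]#[CH:3])nc1>>O=C1O[C@@H:4]2[CH:1]=[CH:2][C@@:9]1(C(F)(F)F)[C:8](c1ccccn1)=[CH:3]2`

`O=c1o[cH:4][cH:1][cH:2][c:9]1C(F)(F)F.[CH:8]#[CH:3]>>O=C1O[C@H:4]2[CH:1]=[CH:2][C@:9]1(C(F)(F)F)[CH:8]=[CH:3]2`

One class holds both reactions shown: taken from left to right as drawn, either one is a Diels-Alder reaction of a 2-pyrone with an alkyne.

In the 2-pyridyl member and the hydrogen member alike, the left-hand side holds the same pyrone: a six-membered ring with one oxygen and a carbonyl carbon, and a trifluoromethyl group on the ring carbon next to that carbonyl. That ring carbon is C9; from it the ring runs on through C2 and C1 to C4, and C4 is bonded to the ring oxygen. Beside the pyrone stands an alkyne, C8-C3, with a hydrogen on C3 in both members. Each right-hand side is one bridged bicyclic molecule. It has two bonds that the left-hand side lacks: C9-C8 forms and C4-C3 forms. No pair of atoms bonded on the left is unbonded on the right, so the carbonyl carbon and the ring oxygen now form a bridge between C9 and C4. In the carbon frame, C2-C1 rises to a double bond, C9-C2 drops to a single bond, C1-C4 drops to a single bond, and C8-C3 drops to a double bond. The one group that is changed is the substituent on C8: a pyridine ring, joined through the carbon next to its nitrogen, in the 2-pyridyl member, and a hydrogen in the hydrogen member. On the left that group sits directly on C8, an alkyne carbon whose bonds change. On the right it is on C8 again, with C8 now bonded to C9 and doubly bonded to C3, which places the group next to the carbon bearing the trifluoromethyl group.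

A difference of 1.0 kcal/mol or less is too close to call; above that, the lower reaction energy is the more negative or less positive one; the same structures, those optimised in the gas phase, are used in both media; the reaction energies compared are electronic ones, from the single level B3LYP-D3(BJ)/def2-SVP; for both members the reaction energy is taken between the separate, relaxed molecules of the two sides, right-hand side less left-hand side.

In the gas phase the 2-pyridyl member shows a reaction energy of -35.5 kcal/mol, the hydrogen member one of -38.8 kcal/mol: the hydrogen member is lower in reaction energy by 3.3 kcal/mol.

For the reaction energy in a conductor-like polarizable continuum model of toluene the calculation returns -34.0 kcal/mol for the 2-pyridyl member and -37.2 kcal/mol for the hydrogen member: a difference of 3.2 kcal/mol, and the hydrogen member lies lower.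

Subtracting the 2-pyridyl member's reaction energy from the hydrogen member's gives the energy of a formal exchange: the hydrogen member's reaction forwards, the 2-pyridyl member's backwards.

From the gas phase to the conductor-like model of toluene, +1.5 kcal/mol is the shift of the 2-pyridyl member's reaction energy and +1.6 kcal/mol that of the hydrogen member's; with its sign, the difference is -3.3 kcal/mol before and -3.2 kcal/mol after the change, 0.1 kcal/mol apart.

From 315 reactions of this class 533 pairs were formed and counted: one reaction energy shifts by 1.1 kcal/mol and a pair's difference by 0.3 kcal/mol (median sizes); in eight pairs out of ten the difference changes by 0.5 kcal/mol at most; of 414 pairs with a lower member in the gas phase, that member is still the lower in the conductor-like model of toluene in 395, the other one in none, and the call is too close in 19; this pair is part of that count.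

On a further pair from this class, take the difference in the conductor-like model of toluene to be its value in the gas phase: within 0.5 kcal/mol of that value eight times out of ten; of the 414 ranked pairs the ranking survives in 395; one reaction energy alone shifts by 1.1 kcal/mol in the median, at least double the 0.3 kcal/mol of a difference; whether the continuum model is right in itself, these counts do not say.

Carried over unchanged, this pair's difference would be off by 0.1 kcal/mol, within the 0.5 kcal/mol allowed; the ranking is the same both times: the hydrogen member lies lower in the gas phase and in the conductor-like model of toluene.

How often such an estimate holds was counted on some computed cases of the class; for further cases it may hold less often.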